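In `[CH:4]#[CH:3].Brc1ccc(O[BH:8]Oc2ccc(Br)cc2)cc1>>Brc1ccc(O[B:8](Oc2ccc(Br)cc2)[CH:4]=[CH2:3])cc1` the bonds to make are C4-B8 and C3-H8, and the one to break is B8-H8. As drawn, from left to right, this step is a hydroboration of an alkyne by a free monomeric borane, boron and hydrogen adding to one side over four centres.

The left-hand molecule is the bare alkyne: C4 and C3 are joined by a triple bond, with one hydrogen on each carbon. As drawn, C3 and C4 are alike, and the labels alone tell them apart. The partner carries a single hydrogen, H8, on B8. Besides H8, B8 bears two oxygen atoms, so boron has three neighbours and no formal charge. Each oxygen leads to a six-membered benzene ring, and each ring has a bromine on the carbon opposite the oxygen, which makes the two aryloxy groups on boron identical.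

B8 gives up H8 to C3 and takes C4 in its place, so boron and the migrating hydrogen end on neighbouring carbons. The hydrogen that arrives on C3 is the one that B8 held, and it comes from nowhere else. In the product, C4 bears B8 and its own hydrogen, C3 bears two hydrogens, and C4-C3 is a double bond: a vinyl group stands on boron.

Both barriers are electronic energies in the gas phase, counted from the separated molecules, on geometries from B3LYP-D3(BJ)/def2-SVP. The barrier of this step: 28.0 kcal/mol at B3LYP/def2-SVP; 21.8 kcal/mol at B3LYP-D3(BJ)/def2-SVP; the move, -6.2 kcal/mol. The 67 steps of its class computed alike show -6.1 kcal/mol in the median for that change, eight of ten between -8.1 kcal/mol and -5.0 kcal/mol: this step lies inside that span. For a next step of this class computed alike: add the class's median to the barrier at B3LYP/def2-SVP and allow for 2.0 kcal/mol: in eight of ten or more of these steps the sum lay that near the barrier at B3LYP-D3(BJ)/def2-SVP. With nothing added this step's barrier at B3LYP/def2-SVP lies 6.2 kcal/mol from the one at B3LYP-D3(BJ)/def2-SVP; the class's median brings it to 21.9 kcal/mol, which is 0.1 kcal/mol off: within the allowance. This step is one of the 67 steps counted.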